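The first partner, `[CH2:4]=[C:2]1[CH:3]=[C:10]1[NH2:13]`, is a three-membered carbon ring. Ring carbon C2 carries an exocyclic methylene group, C4. Ring carbon C10 carries an amino group, N13, and the ring carbon C3 between them bears one hydrogen. The second partner, `N[NH:9][NH2:1]`, is a chain of three nitrogen atoms in which N1 is a terminal nitrogen and N9 the central one. With labels the step reads `[NH2:13][C:10]1=[CH:3][C:2]1=[CH2:4].N[NH:9][NH2:1]>>[H][H].[H]/[N:1]=[N:9]\N.[H]/[N:13]=[c:10]1\[cH:3][c:2]1[CH3:4]`. Three bonds to hydrogen break: N9-H9, N1-H1 and N13-H13. Two bonds form: H13-H9, which gives the hydrogen molecule `[H][H]`, and C4-H1, which turns the methylene group into a methyl group. The chain is left as `[H]/N=N\N` and the ring compound as `[H]/[N:13]=[c:10]1\[cH:3][c:2]1[CH3:4]`, an imine at N13.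

The forecaster reasoned that three hydrogens moving at once through one wide cyclic array of atoms would be demanding. It thought that placing H1 on C4 would be the hardest event, since a methylene carbon should accept hydrogen poorly and its exocyclic double bond would have to be disrupted. The forecaster argued that the amino group on C10 would push electron density through the ring toward C4. Pairing H13 with H9 was expected to be easier, because the new double bonds at nitrogen should repay part of the cost. The forecaster concluded that the transfer of H1 to C4 would begin first and that the pairing of H13 and H9 would come afterwards. Such a sequence was expected to give a single transition state on a path in two stages. The forecaster judged that the transition state would be central. The cost of moving hydrogen onto carbon was expected to govern the barrier.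

Two conventions are needed for the walk along the path: the level is B3LYP-D3(BJ)/def2-SVP in the gas phase and the energies are given in electronic energy, unless something else is named; a barrier is counted from the complex of the two partners. In addition, bond orders are Wiberg bond orders in the IAO basis and charges are IAO charges. Near the reactant end of the stretch the things to look at are the three bonds from nitrogen to hydrogen and the two contacts that are to become bonds: at 4% of the stretch of the path in which the bonds change the electronic energy at B3LYP-D3(BJ)/def2-SVP in the gas phase is 42.2 kcal/mol above the complex of the two partners, with H13-H9 at 1.59 Å (bond order 0.06), C4-H1 at 1.91 Å (0.08), N9-H9 at 1.38 Å (0.73), N1-H1 at 1.03 Å (0.82), N13-H13 at 1.04 Å (0.82).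

The next place to inspect is the top of the profile. The transition state comes at 30% of the stretch of the path in which the bonds change. The same five distances are read again there: at 30% of the stretch of the path in which the bonds change the electronic energy at B3LYP-D3(BJ)/def2-SVP in the gas phase is 63.4 kcal/mol above the complex of the two partners, with H13-H9 at 0.98 Å (bond order 0.51), C4-H1 at 1.82 Å (0.16), N9-H9 at 1.90 Å (0.22), N1-H1 at 1.09 Å (0.71), N13-H13 at 1.35 Å (0.41). Which of the two new bonds has come further at this point? H13-H9 is further along than C4-H1 at the transition state. The breaking bonds of the nitrogen chain can be set side by side in the same way: at the transition state, N1-H1 is less advanced than N9-H9.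

How are the changes spread over the whole stretch? For the hydrogen molecule, H13-H9 reaches half of its change at 29% of the stretch of the path in which the bonds change. For the new methyl group, C4-H1 reaches half of its change at 54% of that stretch, and along the path N1-H1 and C4-H1 change together. Turning to the sequence: the blind forecast that C4-H1 would change before H13-H9 along the path does not hold: along the path C4-H1 lags behind H13-H9. The forecast that the path would run in two stages does not hold: the path runs in one stage. As to where the saddle point stands, the forecast that the transition state would be central holds: judged by how far the bond changes have come, the transition state is central.

What remains is the height of the climb. The calculation finds a 63.4 kcal/mol barrier in electronic energy above the complex of the two partners at B3LYP-D3(BJ)/def2-SVP in the gas phase. A single-point energy on the same geometries yields a 78.3 kcal/mol barrier in electronic energy above the complex of the two partners at ωB97M-V/def2-TZVP//B3LYP-D3(BJ)/def2-SVP in the gas phase. On the height, the blind forecast of 40.0 kcal/mol for the barrier in electronic energy above the complex of the two partners at B3LYP-D3(BJ)/def2-SVP in the gas phase lies 23.4 kcal/mol under the calculated value.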